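`C[S@:7](=O)c1ccc(Cl)cc1.C1CC1[C:1](=[O:6])[O:3][OH:2]`

Let us begin with what is drawn on the board. The sulfur atom S7 carries a methyl group, a para-chlorophenyl ring and one oxygen atom. The peracid has a three-membered carbon ring. That ring is joined to C1, which bears O6 by a double bond and O3 by a single bond; O3 is joined to O2, and O2 holds H2.

We write the step out in full: `C[S@:7](=O)c1ccc(Cl)cc1.C1CC1[C:1](=[O:6])[O:3][OH:2]>>C[S:7](=O)(c1ccc(Cl)cc1)=[O:2].C1CC1[C:1]([OH:6])=[O:3]`.

Reading across the arrow, we see two new bonds, S7-O2 and H2-O6, and two lost bonds, O2-H2 and O2-O3. C1-O6 drops to a single bond, and O3-C1 rises to a double bond. The step drawn here, read from left to right, is an oxidation of a sulfoxide to a sulfone by a peracid. The barrier is computed for the neutral sulfoxide and the neutral peracid in the gas phase, so it gives no rate, and this step alone does not show how a sulfoxide compares with its sulfide.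

How high is the climb to the saddle point, from which zero do we count it, and how far does the number move with the level and the medium? We settle the convention now: unless something else is named, barriers are counted from the separated molecules and given in electronic energy, in the gas phase, at ωB97M-V/def2-TZVP//B3LYP-D3(BJ)/def2-SVP. On that footing, the calculation finds a barrier of 17.5 kcal/mol above the separated molecules, in electronic energy at ωB97M-V/def2-TZVP//B3LYP-D3(BJ)/def2-SVP in the gas phase.

The path itself starts at a minimum, where the two partners lie in a complex. From that minimum, the same saddle point has a barrier of 24.7 kcal/mol above the complex of the two partners, in electronic energy at ωB97M-V/def2-TZVP//B3LYP-D3(BJ)/def2-SVP in the gas phase. How far apart do the two zeros lie at the level of the geometries? Counted from the complex of the two partners the barrier in electronic energy at B3LYP-D3(BJ)/def2-SVP in the gas phase is 10.8 kcal/mol higher than counted from the separated molecules. The depth of the complex is no sharp number here: in a double-zeta basis close partners borrow each other's basis functions, and that lowers both the complex and the transition state by a few kcal/mol against the separated molecules.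

Now we turn to the level of theory. We leave every structure as it stands and change only the method for the energy. Side by side, the barrier in electronic energy above the separated molecules in the gas phase, always with the saddle point and the minima on both sides as optimised at B3LYP-D3(BJ)/def2-SVP, comes to 4.9 kcal/mol at B3LYP-D3(BJ)/def2-SVP, 6.4 kcal/mol at B3LYP-D3(BJ)/def2-TZVP, 21.0 kcal/mol at M06-2X/def2-TZVP, 8.4 kcal/mol at PBE0-D3(BJ)/def2-SVP and 17.5 kcal/mol at ωB97M-V/def2-TZVP. What shift does each change bring? We start with the basis: with B3LYP-D3(BJ)/def2-SVP as the reference, B3LYP-D3(BJ)/def2-TZVP//B3LYP-D3(BJ)/def2-SVP gives a barrier, counted from the separated molecules, that is 1.5 kcal/mol higher, in electronic energy in the gas phase. Next on the board, with B3LYP-D3(BJ)/def2-SVP as the reference, PBE0-D3(BJ)/def2-SVP//B3LYP-D3(BJ)/def2-SVP gives a barrier, counted from the separated molecules, that is 3.5 kcal/mol higher, in electronic energy in the gas phase. For the third comparison, with B3LYP-D3(BJ)/def2-SVP as the reference, M06-2X/def2-TZVP//B3LYP-D3(BJ)/def2-SVP gives a barrier, counted from the separated molecules, that is 16.1 kcal/mol higher, in electronic energy in the gas phase.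

Four continuum media remain to try. For the first of them, at B3LYP-D3(BJ)/def2-SVP, in electronic energy, a conductor-like polarizable continuum model of acetonitrile in place of the gas phase raises the barrier, counted from the separated molecules, by 1.8 kcal/mol. For the second, at B3LYP-D3(BJ)/def2-SVP, in electronic energy, the SMD (solvation model based on density) continuum model of acetonitrile in place of the gas phase raises the barrier, counted from the separated molecules, by 2.6 kcal/mol. For the third, at B3LYP-D3(BJ)/def2-SVP, in electronic energy, a conductor-like polarizable continuum model of toluene in place of the gas phase moves the barrier, counted from the separated molecules, by 0.9 kcal/mol: the two values count as about the same. And for the fourth, at B3LYP-D3(BJ)/def2-SVP, in electronic energy, the SMD (solvation model based on density) continuum model of toluene in place of the gas phase raises the barrier, counted from the separated molecules, by 1.7 kcal/mol.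

Where does the step lead? The path shows a reaction energy that comes to -60.6 kcal/mol between the minima at the two ends of the path, in electronic energy at B3LYP-D3(BJ)/def2-SVP in the gas phase. The step ends in a reaction energy that comes to -75.1 kcal/mol between the minima at the two ends of the path, in electronic energy at ωB97M-V/def2-TZVP//B3LYP-D3(BJ)/def2-SVP in the gas phase.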